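The question: for the step `C[CH:2](N)[NH:1][C:7](C)(C)[CH2:9]C>>C/[C:2](N)=[NH+:1]\[C-:7](C)C.C[CH3:9]`, how high is the barrier, and how far does that number differ from one level of theory to the next on one set of optimised structures?

One bond has to be made and two have to be broken: C9-H2 forms, C7-C9 breaks and C2-H2 breaks, all in the same step. Now the reactant, `C[CH2:9][C:7](C)(C)[NH:1][CH:2](C)N`. C2 carries a methyl group, an amino group, H2 and N1. N1 links C2 to C7, and C7 carries two methyl groups and an ethyl group, whose methylene end is C9. The way through the molecule from C2 to C9 runs over N1 and C7. H2 leaves C2 and ends on C9, and C9 departs with its methyl group as `CC`. What stays behind is `C/[C:2](N)=[NH+:1]\[C-:7](C)C`, a single molecule drawn with a formal positive charge on N1 and a formal negative charge on C7. The carbon that keeps the amino group is drawn there with a double bond to nitrogen. The reactant bears no formal charges, and the two charges of the product cancel.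

The saddle point of this step and the minima on both sides were optimised at B3LYP-D3(BJ)/def2-SVP, the geometry's own level. Every other level in this answer is a single point on those geometries. Three things are open. How high is the barrier at the geometry's own level? What reaction energy goes with it? And what do the other levels give for these two numbers?

Barriers are counted from the minimum at the reactant end of the path; unless something else is named they are given in electronic energy, in the gas phase, at B3LYP-D3(BJ)/def2-SVP. For the climb from the reactant, the calculation gives a barrier of 75.9 kcal/mol in electronic energy above the minimum at the reactant end of the path at B3LYP-D3(BJ)/def2-SVP in the gas phase. The step as a whole comes out with a reaction energy of 45.2 kcal/mol in electronic energy between the minima at the two ends of the path at B3LYP-D3(BJ)/def2-SVP in the gas phase.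

The other levels can be taken by name, beginning with B3LYP/def2-SVP, which carries the basis set of the geometry's own level. Its single point yields a barrier of 76.1 kcal/mol in electronic energy above the minimum at the reactant end of the path at B3LYP/def2-SVP//B3LYP-D3(BJ)/def2-SVP in the gas phase. For the step as a whole it has a reaction energy of 42.6 kcal/mol in electronic energy between the minima at the two ends of the path at B3LYP/def2-SVP//B3LYP-D3(BJ)/def2-SVP in the gas phase. Set against B3LYP-D3(BJ)/def2-SVP, B3LYP/def2-SVP//B3LYP-D3(BJ)/def2-SVP moves the barrier, counted from the minimum at the reactant end of the path, by 0.2 kcal/mol, which counts as about the same, both in electronic energy in the gas phase.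

Two levels are left, and they share a basis set with each other. Next comes M06-2X/def2-TZVP. The single point there comes to a barrier of 84.4 kcal/mol in electronic energy above the minimum at the reactant end of the path at M06-2X/def2-TZVP//B3LYP-D3(BJ)/def2-SVP in the gas phase. The step as a whole stands at a reaction energy of 51.7 kcal/mol in electronic energy between the minima at the two ends of the path at M06-2X/def2-TZVP//B3LYP-D3(BJ)/def2-SVP in the gas phase. Set against B3LYP-D3(BJ)/def2-SVP, M06-2X/def2-TZVP//B3LYP-D3(BJ)/def2-SVP raises the barrier, counted from the minimum at the reactant end of the path, by 8.5 kcal/mol, both in electronic energy in the gas phase.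

The remaining level is ωB97M-V/def2-TZVP. Its single point delivers a barrier of 85.1 kcal/mol in electronic energy above the minimum at the reactant end of the path at ωB97M-V/def2-TZVP//B3LYP-D3(BJ)/def2-SVP in the gas phase. With it goes a reaction energy of 54.5 kcal/mol in electronic energy between the minima at the two ends of the path at ωB97M-V/def2-TZVP//B3LYP-D3(BJ)/def2-SVP in the gas phase. Set against B3LYP-D3(BJ)/def2-SVP, ωB97M-V/def2-TZVP//B3LYP-D3(BJ)/def2-SVP raises the barrier, counted from the minimum at the reactant end of the path, by 9.2 kcal/mol, both in electronic energy in the gas phase.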